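How high is the barrier when one aromatic ring turns past another? Begin with the drawing, and take your time over it. `n1c2c(cccc2cc2c1SC[C@@H]1C[O:2][c:5]3c([C@H]21)c([n:9][n:6]3-[c:8]1[cH:1]c(Cl)cc[c:4]1[Cl:7])C)C` Everything you read here has a single source. A neural network potential named OrbMol v2 yielded both geometries and energies. Now read the atoms. A pyrazole ring holds C5, N6 and N9, and N6 is bonded to C8 of a benzene ring. The bond N6-C8 is your axis, and the benzene ring swings around it. The step is a biaryl-type turn through the plane. What flanks that axis? Next to the axis, C4 bears a chlorine, C1 bears a hydrogen, C5 belongs to a fused ring and N9 is bare. Look further out on each side. The benzene ring carries a further chlorine on the carbon bonded to C1. On the pyrazole, a methyl group sits on the carbon bonded to N9. C5 holds O2, and O2 belongs to a six-membered ring, which joins the pyrazole to a sulfur-containing ring and on to a quinoline with its own methyl group.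

The drawing leaves several matters open, and you can take them in turn. Which way round does the ring pass? At the top C5 faces C1 and N9 faces C4. A second flat form, C5 beside C4, was left out. How far must the ring turn along the way? At the outset the angle between the two ring planes is about 60°, at the top 0°, at the finish about 75°. The dihedral angle C5-N6-C8-C4 measures 179° at the top. Which contacts come into play during the passage? At the top, where C5 meets C1, O2···H1 is down to 2.03 Å. Where N9 passes C4, N9···Cl7 closes to 2.85 Å at the top. And what happens to the bonds and angles at the axis itself? N6-C8 is 1.41 Å at the outset, 1.42 Å at the top and 1.42 Å at the finish. The angle N6-C8-C1 goes from 119° at the outset to 118° at the top and to 119° at the finish.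

Now return to the opening question. What about the energy? Barriers count from the first minimum, in gas-phase electronic energy. The path runs over a saddle point 7.7 kcal/mol above the start. The path was traced from one starting conformer. The same saddle gives 6.2 kcal/mol for the reverse step. The second minimum sits 1.5 kcal/mol above the first. The potential was built to copy ωB97M-V with def2-TZVPD.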